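How high is the barrier for `C[C:4]#[N+:8][CH2-:5].Fc1ccc([C:6]#[CH:3])cc1>>C[C:4]1=[N:8][CH2:5][C:6](c2ccc(F)cc2)=[CH:3]1`, and what does the transition state look like?

On seeing these structures, the forecaster thought that C5 and C4 of the one molecule should add across the triple bond of the other. Let us read the drawing with care, then follow that reasoning, then turn to what the calculation gives.

As drawn, from left to right, this step is a 1,3-dipolar cycloaddition of a nitrile ylide to an alkyne.

Partner A is `[CH2-:5][N+:8]#[C:4]C`, which bears C4, C5 and N8, and partner B is `[CH:3]#[C:6]c1ccc(F)cc1`, which bears C3 and C6. In partner A, C4 carries the methyl group and is triply bonded to N8, which bears the formal positive charge. N8 is joined to the methylene end C5, which bears the formal negative charge. In partner B, C3 is the terminal alkyne carbon with its hydrogen, and C6 carries the aryl ring, with the fluorine para to the alkyne. Two bonds form, C4-C3 and C5-C6, and no bond is drawn as breaking. C3-C6 is drawn triple on the left and double on the right. N8 ends up doubly bonded to C4 and singly bonded to C5.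

The product is a five-membered ring.

From here the forecaster reasoned that the reaction would be governed by donation from partner A into the empty orbital of the alkyne. It reasoned that the largest orbital coefficient would sit on C5 (probably a mistake, as the HOMO of a simple nitrile ylide is usually largest on the nitrile carbon, here C4), so the bond from C5 should lead. It judged that the terminal alkyne would be only weakly activated and that the fluorine would hardly change its character. The forecaster reasoned that any charge developing at C3 would get no help from the aryl ring on C6. That should keep the imbalance between the two new bonds moderate. The forecaster expected C5-C6 to come out somewhat shorter than C4-C3, with both in the usual range for forming carbon-carbon bonds. Partner A was thought to be very reactive and the product highly stabilised, so the transition state should be early. The forecaster pictured the alkyne still nearly linear and partner A only slightly bent. It expected a small electronic barrier. The forecaster reasoned that the cost of joining two partners would raise the free-energy barrier above that electronic value.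

Now to the calculation. The path runs in one stage.

How far apart are the atoms that must join at the saddle point? The optimised structure has a C4-C3 distance of 2.35 Å at the transition state. The forecast of 2.40 Å for C4-C3 proved 0.05 Å too long, which counts as a hit. The other new bond stands at a C5-C6 distance of 2.64 Å. The forecast of 2.25 Å for C5-C6 proved 0.39 Å too short. The guess that C5-C6 would come out shorter than C4-C3 did not hold. For scale, the product has a C4-C3 distance of 1.47 Å at the product end of the path and a C5-C6 distance of 1.51 Å.

Distances are one measure of the saddle point, and bond orders are another. The charges are IAO charges and the bond orders are of Wiberg's kind, in the IAO basis, at B3LYP-D3(BJ)/def2-SVP. How far have the bonds come by that measure? The computed structure carries a bond order of 0.24 for C4-C3 at the transition state and a bond order of 0.16 for C5-C6. Within the partners themselves, the calculation has a bond order of 2.59 for C3-C6 and a bond order of 1.49 for C5-N8. C4-C3 stands at 20% of its change in bond order, and C5-C6 stands at 15% of its change in bond order. The two forming bonds have made 18% of their change in bond order on average. The blind forecast that the transition state would be early holds: the transition state is early.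

That leaves the energies, which were the first part of your question. The setting, unless another is named: free energy (low modes after Grimme, 1 M), ωB97M-V/def2-TZVP//B3LYP-D3(BJ)/def2-SVP, the gas phase, with a barrier measured from the complex of the two partners. The step as a whole carries a reaction energy that comes to -85.5 kcal/mol in free energy (low modes after Grimme, 1 M) between the minima at the two ends of the path at ωB97M-V/def2-TZVP//B3LYP-D3(BJ)/def2-SVP in the gas phase. Next comes the climb, and its parts can be named. The 8.6 kcal/mol of electronic energy to distort partner A, the 5.6 kcal/mol of electronic energy to distort partner B and the electronic interaction energy of -9.4 kcal/mol between them add up to the barrier of 4.8 kcal/mol in electronic energy above the separated molecules at B3LYP-D3(BJ)/def2-SVP in the gas phase. For the height you asked about, the calculation arrives at a barrier that comes to 13.5 kcal/mol in free energy (low modes after Grimme, 1 M) above the complex of the two partners at ωB97M-V/def2-TZVP//B3LYP-D3(BJ)/def2-SVP in the gas phase. The blind forecast of 14.0 kcal/mol for the barrier in free energy (low modes after Grimme, 1 M) above the complex of the two partners at ωB97M-V/def2-TZVP//B3LYP-D3(BJ)/def2-SVP in the gas phase proved 0.5 kcal/mol too high, which counts as a hit.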